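Picture what the forecaster had to work with: the drawn reactant `C[CH:8](C)[C:4](C)(C)[NH:7][CH2:2]N`, the two drawn products `C[C-:4](C)/[NH+:7]=[CH:2]\N` and `C[CH2:8]C`, and the list of bonds that change. No energy and no optimised geometry came with them. You can read the same things off the drawing yourself. H2 sits on C2, the carbon between two nitrogen atoms. C8 is the carbon of the isopropyl group that is attached to C4, and N7 joins C4 to C2. In this step C2-H2 breaks, C8-H2 forms, and C4-C8 breaks. The piece that leaves is `CCC`, and the piece that stays is drawn with a negative formal charge on C4 and a positive one on N7.

How did the reasoning go from there? The forecaster reasoned that the hydrogen would have to cross a cyclic array of only five atoms. It reasoned that such a compact arrangement should allow poor overlap. The forecaster thought that a charge-separated product with nothing around it to stabilise it should lie high above the neutral reactant. It reasoned that the two methyl groups on C4 would make a carbanion there still less happy. From all this the forecaster expected a very high barrier. It reasoned that a step so costly in energy should have a product-like saddle point, and it expected C4-C8 to be stretched a long way there. The forecaster expected C8-H2 to be well formed yet still somewhat elongated.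

Now to the calculation, and geometry comes before energy. Where is the moving hydrogen? The optimised saddle point has a C8-H2 distance of 1.47 Å at the transition state, and the forecast of 1.45 Å for C8-H2 is 0.02 Å shorter than the calculated value and counts as a hit. On the side it leaves, you find a C2-H2 distance of 1.33 Å. And the carbon-carbon bond? The same structure shows a C4-C8 distance of 2.66 Å; here the forecast of 2.25 Å for C4-C8 is 0.41 Å shorter than the calculated value.

How high is the climb? One convention before any energy: barriers are counted from the minimum at the reactant end of the path; unless something else is named they are given in electronic energy, in the gas phase, at ωB97M-V/def2-TZVP//B3LYP-D3(BJ)/def2-SVP. With that fixed, on the geometries optimised at B3LYP-D3(BJ)/def2-SVP, the saddle point's and those of the minima on both sides, the barrier in electronic energy above the minimum at the reactant end of the path in the gas phase comes to 72.8 kcal/mol at B3LYP-D3(BJ)/def2-SVP, 83.8 kcal/mol at M06-2X/def2-TZVP and 84.4 kcal/mol at ωB97M-V/def2-TZVP. The blind forecast of 66.0 kcal/mol for the barrier in electronic energy above the minimum at the reactant end of the path at ωB97M-V/def2-TZVP//B3LYP-D3(BJ)/def2-SVP in the gas phase lies 18.4 kcal/mol under the calculated value. The far end of the path lies at a reaction energy in electronic energy between the minima at the two ends of the path at ωB97M-V/def2-TZVP//B3LYP-D3(BJ)/def2-SVP in the gas phase that comes to 51.0 kcal/mol.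

That leaves the look of the saddle point, which you judge from how far each bond has come. A word on the yardstick: bond orders are Wiberg bond orders in the IAO basis and charges are IAO charges, at B3LYP-D3(BJ)/def2-SVP. Bond by bond, C8-H2 has made 44% of its change in bond order at the transition state, C2-H2 has made 44% of its change in bond order, and C4-C8 has made 70% of its change in bond order. Over all of them, the three forming and breaking bonds have made 53% of their change in bond order on average. On the position along the path, the blind forecast that the transition state would be late does not hold: the saddle point is central.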